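What could the forecaster see? The two drawn structures, the list of bonds that change, the method and the medium. What not? Any energy, any length, any bond order from the calculation. I start from the same place.

The reactant is `O=C/[O+:7]=[C-:4]\[CH2:9][CH:1]=O`. C4 is drawn with a negative formal charge and O7 with a positive one, joined by a double bond. O7 carries a formyl group. On the other side of C4 sits the methylene carbon C9, and C9 carries the aldehyde carbon C1. The product is `O=C[O:7][C:4]([CH:1]=O)=[CH2:9]`. There C1 sits on C4. I read off what must happen. C4-C1 forms. C1-C9 breaks. C4-O7 drops to a single bond. C4-C9 rises to a double bond. The formyl group walks from one carbon to its neighbour. C1, C4 and C9 make a ring of three atoms at the saddle point, and O7 stays outside it.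

Now the forecast. The forecaster pictured the reactant as a singlet carbene with its centre at C4. It reasoned that the oxygen next to C4 would steady this carbene by donation, and that this should make the shift harder than in a plain alkyl carbene. The forecaster argued that a formyl group should migrate well, since its carbonyl carbon could take up electron density from C4 while still attached to C9. Weighing the two, the forecaster expected a barrier above that of a hydrogen shift in a simple carbene and below that of a methyl shift on an oxygen-bearing one. The forecaster thought the product would be an ordinary closed-shell molecule, so the step should be strongly downhill. From that it inferred that the transition state would be early. It expected an unsymmetrical bridge, with the old bond of C1 stretched only in part and the new one still long.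

I commit to the geometry before anything else. How long is the old bond to begin with? The optimised reactant has a C1-C9 distance of 1.53 Å at the reactant end of the path. At the saddle point I find a C1-C9 distance of 1.73 Å at the transition state. On this bond, the forecast of 1.80 Å for C1-C9 came out 0.07 Å too long, which counts as a hit. Next the new bond. The same structure shows a C4-C1 distance of 1.92 Å. The forecast of 2.15 Å for C4-C1 came out 0.23 Å too long. For scale, the finished bond has a C4-C1 distance of 1.49 Å at the product end of the path.

Lengths are one measure. Bond orders are another. A note on terms: the charges are IAO charges and the bond orders are of Wiberg's kind, in the IAO basis, at B3LYP-D3(BJ)/def2-SVP. The three-atom ring holds a C4-C1 bond order of 0.41 at the transition state and a C1-C9 bond order of 0.65. The two bonds that only change order show a C4-O7 bond order of 1.21 and a C4-C9 bond order of 1.28. How far along is that? C4-C1 has covered 39% of the way to its product bond order. C1-C9 has covered 32% of the way to its product bond order. And on average the two forming and breaking bonds stand at 36% of their change in bond order. Where the saddle point lies on the path: the blind forecast that the transition state would be early holds: this is an early transition state. One more fact of the path: the path runs in one stage.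

Do charges move with the formyl group? On the migrating carbon I read 0.28 e on C1 at the reactant end of the path and 0.26 e on C1 at the transition state. The methylene carbon has -0.35 e on C9 at the reactant end of the path and -0.30 e on C9 at the transition state.

Now the energies. The convention: unless something else is named, an energy here is an electronic energy at M06-2X/def2-TZVP on geometries from B3LYP-D3(BJ)/def2-SVP in the gas phase, and a barrier is counted from the minimum at the reactant end of the path. Across the whole step the calculation gives a reaction energy in electronic energy between the minima at the two ends of the path at M06-2X/def2-TZVP//B3LYP-D3(BJ)/def2-SVP in the gas phase that comes to -63.8 kcal/mol. The climb to the three-atom ring comes out as a 12.2 kcal/mol barrier in electronic energy above the minimum at the reactant end of the path at M06-2X/def2-TZVP//B3LYP-D3(BJ)/def2-SVP in the gas phase. As to its height, the blind forecast of 12.0 kcal/mol for the barrier in electronic energy above the minimum at the reactant end of the path at M06-2X/def2-TZVP//B3LYP-D3(BJ)/def2-SVP in the gas phase came out 0.2 kcal/mol too low, which counts as a hit.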